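In `CC[CH2:1][S:6][S@@:8](C)=[O:3]>>CC[CH:1]=[S:6].C[S:8][OH:3]` the bond to make is H1-O3, and the bonds to break are H1-C1 and S6-S8. As drawn, from left to right, this step is a syn elimination of a thiosulfinate over five centres, giving a thiocarbonyl compound and a sulfenic acid. The reactant `CC[CH2:1][S:6][S@@:8](C)=[O:3]` is a thiosulfinate: C1 is a methylene carbon bearing an ethyl group, H1, a second hydrogen and S6. S6 is joined to S8, and S8 is a stereocentre carrying a methyl group and a double bond to O3. On the product side, `CC[CH:1]=[S:6]` is the thiocarbonyl compound: C1 has the ethyl group and one hydrogen, and C1-S6 rises to a double bond. The other product, `C[S:8][OH:3]`, is the sulfenic acid: S8 has its methyl group and O3, S8-O3 drops to a single bond, and O3 carries the former H1. H1 passes from C1 to O3, and the atoms H1, C1, S6, S8 and O3 form a ring of five at the transition state. A reaction energy is the difference between the separate, relaxed molecules of the two sides; the energies are electronic, in the gas phase; the two levels differ in how the energy is computed, not in the structures: the geometries are those of B3LYP-D3(BJ)/def2-SVP. At M06-2X/def2-TZVP this step's reaction energy is 19.1 kcal/mol; at ωB97M-V/def2-TZVP it is 20.5 kcal/mol: the reaction energy shifts by +1.4 kcal/mol. Within the class, over 96 counted steps, shifts run from +0.9 kcal/mol to +2.0 kcal/mol in eight cases of ten, with a median of +1.5 kcal/mol; among those counted, this step lies inside that span. On a further step of the class, add 1.5 kcal/mol to the value at M06-2X/def2-TZVP, and the result estimates that step's reaction energy at ωB97M-V/def2-TZVP, give or take 0.6 kcal/mol (how far that span reaches from its median); the margin tells how well the one level can stand in for the other in this class, not how accurate either is. Applied to this step, the rule turns 19.1 kcal/mol into 20.6 kcal/mol (plus 1.5 kcal/mol); the value computed at ωB97M-V/def2-TZVP is 20.5 kcal/mol, a gap of 0.1 kcal/mol, inside the margin; taken over unchanged, the value at M06-2X/def2-TZVP would lie 1.4 kcal/mol from the one at ωB97M-V/def2-TZVP.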